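Student: In `CN1[CH2:7][CH:5]=[C:4](c2cccnc2)[CH2:8]1>>Cn1[cH:7][cH:5][c:4](-c2cccnc2)[cH:8]1.[H][H]`, which bonds have to be made and broken, and how far along its path does the saddle point of this step lie?

Tutor: The bond to be made is H7-H8, and the two bonds to be broken are H7-C7 and C8-H8. The step drawn here, read from left to right, is a loss of dihydrogen from a five-membered ring (a 1,4-elimination across the ring).

Let us walk through the reactant, `CN1[CH2:7][CH:5]=[C:4](c2cccnc2)[CH2:8]1`, atom by atom. It is a five-membered ring of one nitrogen and four carbons, and the nitrogen carries a methyl group. The ring nitrogen is bonded to C7 and to C8, so each carbon that gives up a hydrogen is a direct neighbour of that nitrogen. As drawn, C7 and C8 are both methylene carbons. Each holds two hydrogens: H7 is the one that leaves C7, and H8 is the one that leaves C8. The second hydrogen on each of these carbons stays where it is.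

Now go round the far side of the ring. C7 is bonded to C5, C5 is joined to C4 by the ring's double bond, and C4 is bonded to C8. C5 carries one hydrogen. C4 carries a pyridine ring, attached through a carbon that has one further carbon between it and the pyridine nitrogen. The two ends of the elimination therefore differ in what stands beside them: C8 has the pyridine-bearing C4 as its neighbour, and C7 has C5, which bears hydrogen.

Then look at the products, `Cn1[cH:7][cH:5][c:4](-c2cccnc2)[cH:8]1` and `[H][H]`. H7 and H8, which started on opposite sides of the nitrogen, are now bonded to each other in a molecule of dihydrogen. The bonds of the ring change as well. C7-C5 rises to a double bond, C4-C8 rises to a double bond, and C5-C4 drops to a single bond. What remains is a pyrrole ring, drawn with the nitrogen and all four carbons unchanged in their sequence. The methyl group stays on the nitrogen, and the pyridine ring stays on C4 through the whole step.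

A bond's progress is the share made of its change in Wiberg bond order from end to end of the path; the energies, electronic, in the gas phase, at B3LYP-D3(BJ)/def2-SVP, count from the minimum at the reactant end of the path. 45.7 kcal/mol is the barrier, +2.9 kcal/mol the reaction energy. The saddle point in numbers: H7-H8 1.12 Å (bond order 0.39), H7-C7 1.51 Å (bond order 0.47) and C8-H8 1.49 Å (bond order 0.49). 45%: so far, on the mean, the three forming and breaking bonds have come at the saddle point; over 128 steps of the class, computed alike, the median is 47%, and the middle eight tenths run from 45% to 55%: this step lies at the lower edge of that span. Halved at the median of their reaction energies, +10.1 kcal/mol, these steps show a median of 45% at the saddle points of the less uphill half and of 48% in the other half: in this class the bonds have come less far at the saddle points of the less uphill steps; this step is of the less uphill half. Beside two other classes computed alike, from the most downhill on, each with its median reaction energy and the median of how far the bonds have come at its saddle points: a 1,3-dipolar cycloaddition of a nitrile imine to an alkene, 273 steps: -56.0 kcal/mol, 23%; a rearrangement of an isocyanide to a nitrile, 195 steps: -19.3 kcal/mol, 61%; this step's class, 128 steps: +10.1 kcal/mol, 47%.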